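Four atoms in a ring, and a methyl group that changes partners: the forecaster thought of a four-centre rearrangement on seeing the structures. I retell its reasoning before I look at any number.

I read the drawing myself. The reactant is `C[C:7](N)([NH:1][C:6](=O)O)[CH3:8]`. C7 bears C8, N1, another methyl group and an amino group. N1 is bonded to C6, the carbon of the carboxyl group. The products are `[H]/[N:1]=[C:7](\C)N` and `O=[C:6](O)[CH3:8]`. Between the pictures C7-C8 breaks. N1-C6 breaks. C8-C6 forms. C7-N1 rises to a double bond. The reacting atoms C7, C8, C6 and N1 make a ring of four.

Now the forecaster's argument. The forecaster reasoned that the amino group and N1 would push electron density into C7 as the methyl group leaves. It reasoned that C6, flanked by two oxygens, would accept the methyl group while its bond to nitrogen lengthens. This push and pull should bring the cost below that of an unassisted alkyl shift. The forecaster thought the shift would remain costly because three bonds change at once around a bridging carbon with five neighbours. It expected the departure of nitrogen and the shift of the methyl group to be strongly coupled, and it expected both breaking bonds to be clearly stretched at the saddle point. The forecaster judged that the transition state would be central.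

I commit to that as the expectation. Now the geometry. The saddle point shows lengths of 2.17 Å for C8-C6 and 2.45 Å for C7-C8 and 1.47 Å for N1-C6 at the transition state. On the two bonds to the methyl carbon: C7-C8 at the transition state, 2.45 Å, is longer than C8-C6, 2.17 Å.

Next I ask how far each bond has changed. A convention is needed: charges are IAO charges and bond orders are Wiberg bond orders in the IAO basis, at B3LYP-D3(BJ)/def2-SVP on the data set's geometries. On the bond from C7 to the methyl carbon: C7-C8 has made 79% of its change in bond order at the transition state. On the new bond: C8-C6 has made 38% of its change in bond order. On the bond from nitrogen to the carboxyl carbon: N1-C6 has made 28% of its change in bond order. On the two breaking bonds: C7-C8 is further along than N1-C6 at the transition state. The methyl carbon carries -0.68 e on C8 at the transition state, and beside it stands 0.37 e on C7. For the three bonds as a set: on average the three forming and breaking bonds stand at 48% of their change in bond order. The calculation also gives a synchronicity of 0.68 at the transition state.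

Now the energies. For these, the level is B3LYP-D3/TZVP in the gas phase and the energies are given in electronic energy, unless something else is named; a barrier is counted from the reactant as the data set optimised it on its own. The RGD1 data set gives the energies, at B3LYP-D3/TZVP; ours, on the set's geometries, are the bond orders and charges, at B3LYP-D3(BJ)/def2-SVP; the set assigned the saddle point to this reaction with a trained classifier, and it reports no path followed from it at a DFT level. The calculation gives a barrier in electronic energy at B3LYP-D3/TZVP in the gas phase (above the reactant as the data set optimised it on its own) that comes to 83.3 kcal/mol. For the two sides it gives a reaction energy of 21.1 kcal/mol in electronic energy at B3LYP-D3/TZVP in the gas phase (between the molecules of the two sides, each as the data set optimised it on its own). The back reaction has a reverse barrier of 62.2 kcal/mol in electronic energy at B3LYP-D3/TZVP in the gas phase (above the separate products, each as the data set optimised it on its own).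

I go through the verdicts one at a time. On the place of the saddle point: the blind forecast that the transition state would be central holds: the saddle point is central. On the bond from C7 to the methyl carbon: the blind forecast of 2.10 Å for C7-C8 at the transition state was 0.35 Å too short. On the bond from nitrogen to the carboxyl carbon: the forecast of 1.80 Å for N1-C6 was 0.33 Å too long. On the height: the blind forecast of 57.0 kcal/mol for the barrier in electronic energy at B3LYP-D3/TZVP in the gas phase (above the reactant as the data set optimised it on its own) was 26.3 kcal/mol too low.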